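In `CC(=O)OC[C:3](=[C:1]=[O:2])[C:7](C)=[O:10].C[CH:4]=[O:9]>>CC(=O)OC[C:3]1=[C:7](C)[O:10][C@@H:4](C)[O:9][C:1]1=[O:2]`, the bonds that have to be made are O10-C4 and C1-O9, and the bonds that have to change are C7-C3, O10-C7, C3-C1 and C4-O9.

The step drawn here, read from left to right, is a [4+2] cycloaddition of an alpha-oxoketene with a carbonyl compound to a 1,3-dioxin-4-one.

One molecule, `CC(=O)OC[C:3](=[C:1]=[O:2])[C:7](C)=[O:10]`, holds a ketene unit in which C3 is doubly bonded to C1 and C1 is doubly bonded to O2. C3 bears two further substituents: an acetoxymethyl group and an acetyl group, whose carbonyl carbon is C7 and whose carbonyl oxygen is O10. C7 also carries a methyl group. The other molecule, `C[CH:4]=[O:9]`, is acetaldehyde: C4 carries one hydrogen and a methyl group and is doubly bonded to O9.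

The chain O10, C7, C3, C1 supplies four atoms, with O10 and C1 at its ends, and C4 and O9 supply two more. O10 bonds to C4, and C1 bonds to O9. C7-C3 rises to a double bond. O10-C7 drops to a single bond, C3-C1 drops to a single bond, and C4-O9 drops to a single bond. No hydrogen moves, no atom leaves either molecule, and no bond of the acetoxymethyl group changes.

The new ring of `CC(=O)OC[C:3]1=[C:7](C)[O:10][C@@H:4](C)[O:9][C:1]1=[O:2]` is six-membered and runs C1, C3, C7, O10, C4, O9. C4 now bears O10, O9, a hydrogen and a methyl group, and it is a stereocentre as drawn. C1 bears O2 as a ring carbonyl group and is singly bonded to O9 and C3. C3 and C7 share the ring's double bond, with the acetoxymethyl group on C3, and the methyl group and O10 on C7.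

Counted from the separated molecules; in this class two molecules meet at the saddle point; all at B3LYP-D3(BJ)/def2-SVP in the gas phase, the geometries and harmonic frequencies too. The energy that vibrations keep at absolute zero, the zero-point energy, differs between starting point and saddle point: that difference is added. This reaction's barrier: 2.6 kcal/mol in electronic energy, 4.2 kcal/mol with zero-point energy; the correction is +1.6 kcal/mol. In the 66 reactions counted for this class the median correction is +1.8 kcal/mol, four in five from +1.4 kcal/mol to +2.2 kcal/mol. For a further reaction of the class: its electronic barrier plus 1.8 kcal/mol, margin 0.4 kcal/mol: enough in at least four of five counted reactions. This reaction's own sum, 4.4 kcal/mol, misses the computed 4.2 kcal/mol by 0.2 kcal/mol: inside the margin.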